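`C=[C:5](C)[CH:7](C)[NH:8][CH:2]=O`

The bonds to make and break run between the labelled atoms C2, C5, C7 and N8 of this reaction: `C=[C:5](C)[CH:7](C)[NH:8][CH:2]=O>>[H]/[N:8]=[CH:7]/C.C=[C:5](C)[CH:2]=O`. This step is classed by the bonds that change in it: a carbon-carbon bond forms, a carbon-carbon bond breaks, a carbon-nitrogen bond breaks and a carbon-nitrogen single bond becomes a double bond; the other members are steps that start from one molecule, taken from two public data sets and computed anew, that share this pattern. In the steps of one class the same bonds change and the same ones share an atom; the members have at most 10 non-hydrogen atoms.

The starting material is a single open-chain molecule, a formamide whose nitrogen carries a branched alkenyl group. N8 bears one hydrogen and links two carbons: the formyl carbon C2, which holds the oxygen and a hydrogen, and the saturated carbon C7. C7 bears a methyl group and a hydrogen, and its remaining bond runs to C5. C5 is an alkene carbon, with a methyl group of its own and a double bond to a terminal methylene. C5-C2 is the new bond, joining the alkene carbon to the formyl carbon. C5-C7 breaks, parting the alkene carbon from the carbon on nitrogen. C2-N8 breaks, parting the formyl group from nitrogen. At the saddle point the reacting atoms C5, C2, N8 and C7 form a ring of four atoms. Two molecules result. One is an imine: C7-N8 rises to a double bond, and N8 now bears C7 and its hydrogen. The other is an unsaturated aldehyde, in which C5 now bears the formyl group.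

B3LYP-D3(BJ)/def2-SVP, gas phase, for energies, geometries and harmonic frequencies alike; in this class one molecule passes through the saddle point, and both barriers count from the minimum at the reactant end of the path. At absolute zero the vibrations still hold energy, the zero-point energy; its change up to the saddle point corrects the electronic barrier. With zero-point energy the barrier of this step reads 91.3 kcal/mol, in electronic energy 94.3 kcal/mol: they differ by the correction, -3.0 kcal/mol. 151 steps counted for the class: a median correction of -3.2 kcal/mol, four in five between -4.2 kcal/mol and -2.4 kcal/mol; this step's correction lies inside that range. An estimate for a further step of the class: its electronic barrier with 3.2 kcal/mol taken off, give or take 1.0 kcal/mol; at least four counted steps in five bear that out. Tried on this step: 94.3 kcal/mol with 3.2 kcal/mol taken off comes to 91.1 kcal/mol; the calculation gives 91.3 kcal/mol: 0.2 kcal/mol off, inside the margin.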